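Begin with the two structures, atom by atom. The ring of the pyrone has six atoms, five carbons and one oxygen. In the pyrone `O=c1o[cH:5][c:6](C(F)(F)F)[cH:9][cH:1]1`, C5 is bonded to the ring oxygen and carries one hydrogen, and its neighbour C6 carries the trifluoromethyl group. C9 stands between C6 and C1, and C1 carries one hydrogen and is bonded to the carbonyl carbon of the ring. In the alkyne `c1coc([C:4]#[CH:8])n1`, C4 carries the oxazole ring, joined through the ring carbon that lies between the nitrogen and the oxygen of the oxazole, and C8 is the terminal carbon with one hydrogen.

The step as drawn is `O=c1o[cH:5][c:6](C(F)(F)F)[cH:9][cH:1]1.c1coc([C:4]#[CH:8])n1>>O=C1O[C@H:5]2[C:6](C(F)(F)F)=[CH:9][C@@H:1]1[C:4](c1ncco1)=[CH:8]2`. As drawn, from left to right, this step is a Diels-Alder reaction of a 2-pyrone with an alkyne.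

Two bonds form, C1-C4 and C5-C8, so the carbon bearing the oxazole ring becomes bonded to the atom next to the carbonyl carbon, and the terminal carbon becomes bonded to the atom next to the ring oxygen. The drawn product is bicyclic, and three bridges join C1 and C5: the carbonyl carbon with the ring oxygen, C9 with C6, and C4 with C8. C6-C5 and C1-C9 drop to a single bond, C9-C6 rises to a double bond, and C4-C8 is drawn as a double bond in place of the triple bond.

What follows is electronic energy at B3LYP-D3(BJ)/def2-SVP in the gas phase wherever nothing else is named, with each barrier counted from the complex of the two partners. By bond order is meant the Wiberg bond order in the IAO basis.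

Along the path, the atoms to look at are C1 and C4, and C5 and C8. At 4% of the stretch of the path in which the bonds change the electronic energy at B3LYP-D3(BJ)/def2-SVP in the gas phase is 15.1 kcal/mol above the complex of the two partners, with C1-C4 at 2.67 Å (bond order 0.05), C5-C8 at 2.56 Å (0.07).

Where on the path does the transition state lie? The transition state comes at 38% of the stretch of the path in which the bonds change. How far have the bond changes come there? Judged by how far the bond changes have come at the transition state, 32% on average (under 40% early, over 60% late), the transition state is early; the per cent of the stretch says where it lies on the way, which is another measure. How high does the transition state stand? The calculation gives a 24.3 kcal/mol barrier in electronic energy above the complex of the two partners at B3LYP-D3(BJ)/def2-SVP in the gas phase. Beside it stands a 26.9 kcal/mol barrier in electronic energy above the complex of the two partners at ωB97M-V/def2-TZVP//B3LYP-D3(BJ)/def2-SVP in the gas phase. The path runs in one stage.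

The same four atoms, C1, C4, C5 and C8, are the ones to look at next. At 96% of the stretch of the path in which the bonds change the electronic energy at B3LYP-D3(BJ)/def2-SVP in the gas phase is 20.0 kcal/mol below the complex of the two partners, with C1-C4 at 1.69 Å (bond order 0.88), C5-C8 at 1.57 Å (0.96). The point at 96% of that stretch is not the path's end: its energy stands 15.8 kcal/mol above the minimum at the product end of the path. The step has a reaction energy in electronic energy between the minima at the two ends of the path at B3LYP-D3(BJ)/def2-SVP in the gas phase that comes to -35.8 kcal/mol.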